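What can somebody know who has only the drawing, and what stays out of reach? The drawing is `N#C/[CH:7]=[CH:9]/[CH:2]=[CH2:3].COC(=O)[C:4]#[C:5]C>>COC(=O)[C:4]1=[C:5](C)[CH2:3][CH:2]=[CH:9][C@H:7]1C#N`. The forecaster saw these structures and the bonds that change. The numbers of the calculation stayed hidden from it.

The step drawn here, read from left to right, is a Diels-Alder reaction with an alkyne as the dienophile. Turning an acyl group about its bond to the alkyne carbon can give more than one saddle point, and only one of them is given here, so its barrier is not shown to be the lowest; in a check of twelve reactions of ester and ketone alkynes (b3lyp-d3bj with def2-svp, three starts each, one group turned) two or three were found, the next about as high as the lowest on ten.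

Which molecule is which has to be settled next: partner A is `[CH2:3]=[CH:2]/[CH:9]=[CH:7]/C#N`, which bears C2, C3, C7 and C9, and partner B is `C[C:5]#[C:4]C(=O)OC`, which bears C4 and C5. In partner A the chain runs C7, C9, C2, C3, with the cyano group on C7 and a bare methylene end at C3. In partner B the ester group stands on C4 and the methyl group on C5. The new bonds are C3-C5 and C7-C4. The product carries a six-membered ring. In it C2-C9 has risen to a double bond, while C3-C2 and C9-C7 have dropped to single bonds and C5-C4 has dropped from a triple to a double bond.

What can be reasoned from that much? The forecaster reasoned that the cyano group would drain partner A and that the ester group would make partner B an acceptor. The forecaster argued that two such partners would react sluggishly because their frontier orbitals would lie further apart than in a donor-acceptor pairing. The forecaster thought that an alkyne would close a ring less readily than an alkene because the ring would have to hold a second double bond. The forecaster concluded that the barrier would stand above that of a better-matched pair.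

The two new bonds were a separate question. The forecaster judged that they would be unequal in length. It reasoned that C3-C5 would be the shorter because the open methylene end should carry the larger orbital coefficient. It reasoned that C7-C4 would stay the longer because both of its carbons would be substituted and electron-poor. The forecaster assumed that the transition state would be central, roughly midway between reactants and product.

Each of these claims now needs its number. Before any height can mean anything, the terms must be fixed: the setting, unless another is named: electronic energy, ωB97M-V/def2-TZVP//B3LYP-D3(BJ)/def2-SVP, the gas phase, with a barrier measured from the separated molecules. What does the whole step come to? The calculation gives a reaction energy of -60.9 kcal/mol at ωB97M-V/def2-TZVP//B3LYP-D3(BJ)/def2-SVP in the gas phase, in electronic energy, between the separate, relaxed molecules of the two sides.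

And how high is the climb on the way there? One figure for it is a 15.3 kcal/mol barrier at B3LYP-D3(BJ)/def2-SVP in the gas phase, in electronic energy, above the separated molecules. Beside that figure stands a 21.3 kcal/mol barrier at ωB97M-V/def2-TZVP//B3LYP-D3(BJ)/def2-SVP in the gas phase, in electronic energy, above the separated molecules. The blind forecast of 27.0 kcal/mol for the barrier in electronic energy above the separated molecules at ωB97M-V/def2-TZVP//B3LYP-D3(BJ)/def2-SVP in the gas phase lies 5.7 kcal/mol over the calculated value.

Which pair of frontier orbitals stands closer in energy? The gap from the HOMO of partner A to the LUMO of partner B at B3LYP-D3(BJ)/def2-SVP, 6.1 eV, is larger than the gap from the HOMO of partner B to the LUMO of partner A at B3LYP-D3(BJ)/def2-SVP, 5.0 eV.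

What does the saddle point itself look like? The optimised structure has C3-C5 at 2.12 Å at the transition state. The forecast of 2.17 Å for C3-C5 is 0.05 Å longer than the calculated value and counts as a hit. The other new bond needs its own look, and here the structure has C7-C4 at 2.47 Å. The forecast of 2.38 Å for C7-C4 is 0.09 Å shorter than the calculated value and counts as a hit.

A length means little without a yardstick. The yardstick here is C3-C5 at 1.51 Å at the product end of the path, and C7-C4 at 1.53 Å.

What does it cost to bring the partners into this shape, and what does their contact pay back? The electronic distortion energy of partner A at B3LYP-D3(BJ)/def2-SVP in the gas phase, 16.6 kcal/mol, is larger than that of partner B, 15.0 kcal/mol. The contact comes to an electronic interaction energy of -16.2 kcal/mol between the two distorted partners at the transition state at B3LYP-D3(BJ)/def2-SVP in the gas phase.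

Is this saddle point a true one, and what moves in it? The calculation finds a single imaginary frequency of 423i cm-1. Of the stretching of the two forming bonds in the imaginary mode, C3-C5 makes up 76%. Does the path pause anywhere on the way? Along the path the bonds change in one stage.

The remaining question is the look of the transition state, and lengths alone leave that open. The charges are IAO charges and the bond orders are of Wiberg's kind, in the IAO basis, at B3LYP-D3(BJ)/def2-SVP. For the new bonds the saddle point has a C3-C5 bond order of 0.38 at the transition state and a C7-C4 bond order of 0.22. Within partner A the same point shows a C2-C9 bond order of 1.36, a C3-C2 bond order of 1.49 and a C9-C7 bond order of 1.50. Partner B there has a C5-C4 bond order of 2.38. How evenly do the new bonds move? The calculation reports a synchronicity of 0.75 at the transition state. C3-C5 stands at 37% of its change in bond order at the transition state, and C7-C4 stands at 22% of its change in bond order. The two forming bonds have made 30% of their change in bond order on average. The blind forecast that the transition state would be central does not hold: the transition state is early.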